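The first thought on seeing `O=c1o[cH:3][cH:4][cH:5][cH:9]1.C[C:7]#[C:2]Br>>C[C:7]1=[C:2](Br)[C@H:3]2OC(=O)[C@@H:9]1[CH:5]=[CH:4]2` goes to a six-membered ring with a carbonyl group and to a short chain with a triple bond. As drawn, from left to right, this step is a Diels-Alder reaction of a 2-pyrone with an alkyne. Partner A is `O=c1[cH:9][cH:5][cH:4][cH:3]o1`, which bears C3, C4, C5 and C9, and partner B is `C[C:7]#[C:2]Br`, which bears C2 and C7. The drawing places the ring oxygen on C3 and the carbonyl carbon on C9, while C7 bears the methyl group and C2 bears the bromine. Two bonds form, C9-C7 and C3-C2, and the product `C[C:7]1=[C:2](Br)[C@@H:3]2[CH:4]=[CH:5][C@H:9]1C(=O)O2` is a bridged bicycle. In that product C5-C4 rises to a double bond, while C4-C3 and C9-C5 drop to single bonds. The link between C7 and C2 is drawn double there.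

The forecaster reasoned, mistakenly, that the ring oxygen would push electron density onto C3 and make it the nucleophilic end of the four-carbon unit; that oxygen in fact makes the far carbon, C9, the nucleophilic end. It also thought, again mistakenly, that C9 would be the electron-poor end next to the carbonyl, a group that in fact makes C3 the electron-poor end. On the other partner the forecaster reasoned, probably wrongly since an alkyl group tends to enrich the far carbon of a triple bond, that the methyl group would donate into C7 and leave C2 as the more electrophilic terminus. Bromine was thought to polarize the triple bond in the same sense. On the forecaster's premises the contact between C3 and C2 should therefore be the more advanced one at the transition state, and the contact between C9 and C7 should trail it. The forecaster judged that the carbonyl beside C9 and the methyl group on C7 would make that end close more reluctantly. Two unequal distances were expected on these grounds, in a transition state that should still be a single one.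

The forecaster then turned to the height of the barrier. It argued that the ring would have to surrender some stabilization of its own and that a triple bond would be a stiffer partner than an alkene. It thought that the bromine and the match between the partners would lower the cost somewhat. Averaging over both contacts, the change in bond order was expected to lie about midway. The forecaster concluded that the transition state would be central.

Now the calculation. The path runs in one stage. Turning to the contact at the oxygen end of the ring, the optimised structure has a C3-C2 distance of 2.14 Å at the transition state. The forecast of 2.15 Å for C3-C2 is 0.01 Å longer than the calculated value and counts as a hit. At the carbonyl end the saddle point has a C9-C7 distance of 2.41 Å; the forecast of 2.45 Å for C9-C7 is 0.04 Å longer than the calculated value and counts as a hit. Then come a C9-C7 distance of 1.54 Å at the product end of the path and a C3-C2 distance of 1.52 Å.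

For the energetics, what follows is electronic energy at ωB97M-V/def2-TZVP on geometries from B3LYP-D3(BJ)/def2-SVP in the gas phase wherever nothing else is named, with each barrier counted from the separated molecules. The step as a whole has a reaction energy in electronic energy between the separate, relaxed molecules of the two sides at ωB97M-V/def2-TZVP//B3LYP-D3(BJ)/def2-SVP in the gas phase that comes to -44.0 kcal/mol. The climb to the saddle point can be split between the partners and their contact: the 18.1 kcal/mol of electronic energy to distort partner A, the 16.6 kcal/mol of electronic energy to distort partner B and the electronic interaction energy of -15.7 kcal/mol between them add up to the barrier of 19.0 kcal/mol in electronic energy above the separated molecules at B3LYP-D3(BJ)/def2-SVP in the gas phase. Set side by side, the electronic distortion energy of partner B at B3LYP-D3(BJ)/def2-SVP in the gas phase, 16.6 kcal/mol, is smaller than that of partner A, 18.1 kcal/mol. Across the functionals, the barrier in electronic energy above the separated molecules in the gas phase, always with the saddle point and the minima on both sides as optimised at B3LYP-D3(BJ)/def2-SVP, comes to 19.0 kcal/mol at B3LYP-D3(BJ)/def2-SVP, 24.2 kcal/mol at M06-2X/def2-TZVP, 19.3 kcal/mol at PBE0-D3(BJ)/def2-TZVP, 26.4 kcal/mol at ωB97X-D/def2-TZVP and 23.3 kcal/mol at ωB97M-V/def2-TZVP. The blind forecast of 26.0 kcal/mol for the barrier in electronic energy above the separated molecules at ωB97M-V/def2-TZVP//B3LYP-D3(BJ)/def2-SVP in the gas phase lies 2.7 kcal/mol over the calculated value.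

How far the bonds have come at the saddle point is the remaining question. The charges are IAO charges and the bond orders are of Wiberg's kind, in the IAO basis, at B3LYP-D3(BJ)/def2-SVP. The two new contacts stand at C9-C7 with a bond order of 0.25 at the transition state and C3-C2 with a bond order of 0.37. Within the ring the optimised structure has C5-C4 with a bond order of 1.44, C9-C5 with a bond order of 1.43 and C4-C3 with a bond order of 1.36. The alkyne link appears as C7-C2 with a bond order of 2.37. In terms of progress, C9-C7 has covered 26% of the way to its product bond order, and C3-C2 has covered 37% of the way to its product bond order. The same structure has a synchronicity of 0.83 at the transition state. The two forming bonds have made 32% of their change in bond order on average at the transition state. As for the position of the saddle point on the path, the blind forecast that the transition state would be central does not hold: the transition state is early.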